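What can be trusted before any calculation? Only the drawing: `c1c[c:3]([C:5](=[O:2])[N-:8][Br:7])ccn1>>c1c[c:3]([N:8]=[C:5]=[O:2])ccn1.[Br-:7]`. On the left, the carbonyl carbon C5 carries O2, the pyridine ring through C3, and N8. That nitrogen bears the negative charge and Br7. The ring nitrogen stands para to C3. As drawn, from left to right, this step is a Hofmann rearrangement of an N-haloamide anion to an isocyanate and a halide ion.

Which bonds have to change? C3-N8 forms, C3-C5 and N8-Br7 break, and C5-N8 rises to a double bond. Bromine ends up on the right as a free bromide ion.

What could be said at this stage about the height of the barrier? The forecaster pictured one concerted motion, with the ring moving from C5 to N8 as bromide departed. It reasoned that C3 would have to act as a nucleophile toward nitrogen. The forecaster argued that the ring nitrogen would draw density away from C3, so an electron-poor ring should push the barrier up. Against that, the carbonyl oxygen and the ring were expected to help with the developing charge. The dielectric medium should also stabilize the departing bromide and keep the barrier in check.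

The energy of the whole step invited a second line of reasoning. The forecaster reasoned that breaking the weak nitrogen-bromine bond and the carbon-carbon bond would be more than repaid by the strong cumulated carbon-nitrogen double bond of the product. It also expected the well-solvated bromide to help, and it concluded that the reaction energy should be strongly negative.

A number means nothing until its convention is fixed. Energies are given in electronic energy at ωB97M-V/def2-TZVP//B3LYP-D3(BJ)/ma-def2-SVP (with p functions on hydrogen) in a conductor-like polarizable continuum model of water, unless something else is named, and a barrier is counted from the reactant at its lowest located minimum; the geometries were optimised in that medium too. For the climb to the saddle point, the calculation arrives at a barrier in electronic energy above the reactant at its lowest located minimum at ωB97M-V/def2-TZVP//B3LYP-D3(BJ)/ma-def2-SVP (with p functions on hydrogen) in a conductor-like polarizable continuum model of water that comes to 22.1 kcal/mol. The blind forecast of 25.0 kcal/mol for the barrier in electronic energy above the reactant at its lowest located minimum at ωB97M-V/def2-TZVP//B3LYP-D3(BJ)/ma-def2-SVP (with p functions on hydrogen) in a conductor-like polarizable continuum model of water lies 2.9 kcal/mol over the calculated value.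

What does a bare electronic energy leave open? The vibrations, for a start. With zero-point energy in the count, the step shows a barrier in electronic energy with zero-point energy above the reactant at its lowest located minimum at ωB97M-V/def2-TZVP//B3LYP-D3(BJ)/ma-def2-SVP (with p functions on hydrogen) in a conductor-like polarizable continuum model of water that comes to 20.2 kcal/mol. Enthalpy comes next, with a barrier in enthalpy above the reactant at its lowest located minimum at ωB97M-V/def2-TZVP//B3LYP-D3(BJ)/ma-def2-SVP (with p functions on hydrogen) in a conductor-like polarizable continuum model of water that comes to 20.5 kcal/mol. The following kind is free energy, which brings a barrier in free energy (harmonic, 1 atm) above the reactant at its lowest located minimum at ωB97M-V/def2-TZVP//B3LYP-D3(BJ)/ma-def2-SVP (with p functions on hydrogen) in a conductor-like polarizable continuum model of water that comes to 19.8 kcal/mol.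

Can the soft vibrations be trusted in that harmonic figure? The treatment of low modes after Grimme places each vibration's entropy between that of a harmonic oscillator and that of a free rotor, closer to the rotor the softer the vibration, and it leaves zero-point energy and enthalpy harmonic. With that treatment the calculation has a barrier in free energy (low modes after Grimme, 1 atm) above the reactant at its lowest located minimum at ωB97M-V/def2-TZVP//B3LYP-D3(BJ)/ma-def2-SVP (with p functions on hydrogen) in a conductor-like polarizable continuum model of water that comes to 19.8 kcal/mol. The standard state remains to be checked, and there the step shows a barrier in free energy (low modes after Grimme, 1 M) above the reactant at its lowest located minimum at ωB97M-V/def2-TZVP//B3LYP-D3(BJ)/ma-def2-SVP (with p functions on hydrogen) in a conductor-like polarizable continuum model of water that comes to 19.8 kcal/mol.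

From where is all this counted? The path also has a minimum at its reactant end, a starting point of its own. From this second zero, the step has a barrier in electronic energy above the minimum at the reactant end of the path at ωB97M-V/def2-TZVP//B3LYP-D3(BJ)/ma-def2-SVP (with p functions on hydrogen) in a conductor-like polarizable continuum model of water that comes to 22.1 kcal/mol.

Where does the step lead? The path has a -40.2 kcal/mol reaction energy in electronic energy between the minima at the two ends of the path at ωB97M-V/def2-TZVP//B3LYP-D3(BJ)/ma-def2-SVP (with p functions on hydrogen) in a conductor-like polarizable continuum model of water. The geometry level gives a -43.5 kcal/mol reaction energy in electronic energy between the minima at the two ends of the path at B3LYP-D3(BJ)/ma-def2-SVP (with p functions on hydrogen) in a conductor-like polarizable continuum model of water. The reaction shows a -37.4 kcal/mol reaction energy in electronic energy between the separate, relaxed molecules of the two sides at ωB97M-V/def2-TZVP//B3LYP-D3(BJ)/ma-def2-SVP (with p functions on hydrogen) in a conductor-like polarizable continuum model of water. The blind forecast of -35.0 kcal/mol for the reaction energy in electronic energy between the separate, relaxed molecules of the two sides at ωB97M-V/def2-TZVP//B3LYP-D3(BJ)/ma-def2-SVP (with p functions on hydrogen) in a conductor-like polarizable continuum model of water lies 2.4 kcal/mol over the calculated value.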